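Student: Which bonds have to be made and which broken in `COCc1ccc(-[c:1]2[n:9][s:6][c:2](=O)[o:7]2)s1>>COCc1ccc([C:1]#[N+:9][S-:6])s1.O=[C:2]=[O:7]`?

Tutor: C1-O7 and S6-C2 are the two bonds that have to break. As drawn, from left to right, this step is a loss of carbon dioxide from a 1,3,4-oxathiazol-2-one to a nitrile sulfide. On the left stands one molecule, `COCc1ccc(-[c:1]2[n:9][s:6][c:2](=O)[o:7]2)s1`, with a five-membered ring of two carbons, one nitrogen, one sulfur and one oxygen, joined to a thiophene ring. C1 is the ring carbon that carries the thiophene and is bonded to N9 and O7. C2 is bonded to S6 and O7 and carries a carbonyl oxygen. The thiophene sulfur has two carbon neighbours: one bears C1, the other a methoxymethyl group. On the right stand two molecules. No bond on the right joins two atoms that were unbonded on the left. One molecule is `COCc1ccc([C:1]#[N+:9][S-:6])s1`, where C1 and N9 share a triple bond, and an open chain runs from the thiophene through C1 and N9 to S6. N9 carries a positive formal charge and S6, with N9 as its one neighbour, a negative formal charge. The other molecule is `O=[C:2]=[O:7]`, built from C2, O7 and the carbonyl oxygen, and C2-O7 rises to a double bond.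

Each reaction energy is taken between the separate, relaxed molecules of the two sides; the two levels differ in how the energy is computed, not in the structures: the geometries are those of B3LYP-D3(BJ)/def2-SVP; all energies are electronic energies in the gas phase. The reaction energy of this step is 16.3 kcal/mol at M06-2X/def2-TZVP, 21.3 kcal/mol at ωB97M-V/def2-TZVP, a shift of +5.0 kcal/mol. Within the class, over 261 counted steps, the median shift is +4.7 kcal/mol and eight of ten fall between +4.4 kcal/mol and +5.0 kcal/mol; among those counted, this step lies at the upper end of that span. Given a further step of the class, the estimate of the reaction energy at ωB97M-V/def2-TZVP is the value at M06-2X/def2-TZVP plus 4.7 kcal/mol; 0.3 kcal/mol is the margin, that span's farthest reach from its median; it is the shift's spread that the margin measures: how near either level comes to the true value is another matter. For this step the rule yields 16.3 kcal/mol plus 4.7 kcal/mol, that is 21.0 kcal/mol; at ωB97M-V/def2-TZVP the calculation gives 21.3 kcal/mol; the two values lie 0.3 kcal/mol apart, inside the margin.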